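In `[CH:2]#[CH:8].Brc1ccc([S:4][OH:5])cc1>>Brc1ccc([S@@:4]([CH:8]=[CH2:2])=[O:5])cc1` the bonds to make are C2-H5 and C8-S4 and the bond to break is O5-H5: H5 comes off O5 and lands on C2, and S4 attaches to C8. Two molecules go in. The one with the triple bond is plain ethyne, C2 and C8 each carrying one hydrogen, with no substituent to keep track of on either carbon. The other is a sulfenic acid: S4 carries the hydroxyl oxygen O5, with H5 on it, and an aromatic ring, and that ring has a bromine para to S4. Note to self: the ring is bonded straight to S4, and O5 has just S4 and H5 as neighbours. What is new in the product: C2-C8 is a double bond, C2 is a methylene end holding the former H5 beside its original hydrogen, C8 bears S4, and S4, a stereocentre as drawn, has a double bond to O5, which makes the compound a vinyl sulfoxide.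

For this reaction's class there is a card (a summary in numbers, counted over reactions of one class), made from 37 reactions that we computed ourselves; as drawn, each is a syn addition of a sulfenic acid to an alkyne over five centres, giving the vinyl sulfoxide; these reactions all pair ethyne with a sulfenic acid, or a terminal alkyne with methanesulfenic acid or another sulfenic acid; they have 10 to 16 non-hydrogen atoms in all. Among the card's reactions the group on the triple bond and the group on the sulfur of a sulfenic acid change. Electronic energies throughout, at ωB97M-V/def2-TZVP//B3LYP-D3(BJ)/def2-SVP in the gas phase; barriers are measured from the separated molecules. 13.1 kcal/mol is the card's median barrier, and 11.6 kcal/mol to 16.1 kcal/mol holds eight of ten of its barriers. Estimating each member by the median of all the others gives a mean absolute error of 1.6 kcal/mol, and 73% of the members come out within two kcal/mol. Estimated from the other members alone, this reaction's barrier is 13.0 kcal/mol. The calculation on this reaction itself puts the barrier at 13.5 kcal/mol. Held against the range that eight in ten of the card's barriers fill, this barrier lies inside it. Estimate and calculation lie 0.5 kcal/mol apart, the estimate too low; on the mean the card errs by 1.6 kcal/mol, so this miss is the smaller. At the saddle point, C2-H5 measures 1.38 Å to 1.49 Å in eight of ten of the card's reactions, 1.44 Å by the card's estimate and 1.45 Å in the calculation; C8-S4 measures 2.36 Å to 2.46 Å in eight of ten of the card's reactions, 2.40 Å by the card's estimate and 2.37 Å in the calculation; O5-H5 measures 1.13 Å to 1.21 Å in eight of ten of the card's reactions, 1.17 Å by the card's estimate and 1.17 Å in the calculation.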